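Notes to self on this pair, starting from the drawings. The methyl member as drawn: `[cH:1]1[cH:3][n:9][n:6][cH:7][n:8]1.C[C:11](C)=[CH2:2]>>C[C:11]1(C)[C@H:3]2[CH:1]=[N:8][C@H:7]([N:6]=[N:9]2)[CH2:2]1`. One partner is the ring `[cH:1]1[cH:3][n:9][n:6][cH:7][n:8]1`, with C3 and C7 as the ring carbons that get attacked. The other is the alkene `[CH2:2]=[C:11](C)C`: C11 carries two methyl groups and C2 is a bare methylene end. The acetamido member swaps one of those methyl groups for an acetamido group, giving `[CH2:2]=[C:11](C)NC(C)=O`, with the nitrogen of that group attached straight to C11. Nothing else on the alkene or the ring is touched. The change therefore sits on an atom that gains a bond: C3-C11 forms at C11, and C7-C2 forms at its neighbour C2. In the drawn product, N9-N6 gains double-bond character, and so does C1-N8, while C2-C11 drops from a double to a single bond and the ring bonds C1-C3, C3-N9, N6-C7 and C7-N8 end up single.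

From these structures one would expect the ring to act as the electron-poor partner, and the forecaster reasoned that a more nucleophilic alkene would bring the barrier down. Two methyl groups on C11 should give the alkene only a weak push. The forecaster reasoned that the nitrogen lone pair would be a stronger donor than a methyl group despite the acyl group's pull, and that it would put extra density on C2. The forecaster expected the acetamido member to have the lower barrier, and it expected the acyl group's pull to moderate the gap.

Energies are given in electronic energy at ωB97M-V/def2-TZVP//B3LYP-D3(BJ)/def2-SVP in the gas phase, unless something else is named, and a barrier is counted from the separated molecules. On the direction of the effect, the blind forecast that the acetamido member would have the lower barrier holds: the barrier in electronic energy above the separated molecules at ωB97M-V/def2-TZVP//B3LYP-D3(BJ)/def2-SVP in the gas phase for the acetamido member, 18.5 kcal/mol, is lower than that for the methyl member, 20.5 kcal/mol. The blind forecast of 5.0 kcal/mol for the gap by which the acetamido member would lie below the other, both barriers taken in electronic energy above the separated molecules at ωB97M-V/def2-TZVP//B3LYP-D3(BJ)/def2-SVP in the gas phase, came out 3.0 kcal/mol too large. With the acetamido group on C11, the barrier in electronic energy above the separated molecules at ωB97M-V/def2-TZVP//B3LYP-D3(BJ)/def2-SVP in the gas phase of the acetamido member lies 2.0 kcal/mol below that of the methyl member.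

What does the swap do at the transition state? By bond order is meant the Wiberg bond order in the IAO basis, by charge the IAO charge, at B3LYP-D3(BJ)/def2-SVP. The transition state is central in both members, and the two members are about the same in the mean share of their change in bond order that the two forming bonds have made and the charge on C7, all at the transition state. Now for what differs. Start at C11, the atom carrying the group: the charge on C11 at the transition state of the methyl member, 0.07 e, is more negative than that at the transition state of the acetamido member, 0.17 e. At C3, its partner in the new bond, the charge on C3 at the transition state of the methyl member, -0.09 e, is more positive than that at the transition state of the acetamido member, -0.12 e. Then the two forming bonds side by side: the synchronicity at the transition state of the methyl member, 0.87, is larger than that at the transition state of the acetamido member, 0.63. At the transition state of the acetamido member, C7-C2 is further along than C3-C11.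

Where does the step end? In the calculation, the reaction energy in electronic energy between the separate, relaxed molecules of the two sides at ωB97M-V/def2-TZVP//B3LYP-D3(BJ)/def2-SVP in the gas phase for the methyl member, -17.8 kcal/mol, and that for the acetamido member, -17.3 kcal/mol, are about the same. Last check, on how far the effect hangs on the method: the barrier in electronic energy above the separated molecules at B3LYP-D3(BJ)/def2-SVP in the gas phase for the methyl member, 16.8 kcal/mol, is higher than that for the acetamido member, 14.0 kcal/mol.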